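Which bonds have to be made and broken in `COc1ccc([S@:8]([CH2:9][CH3:2])=[O:5])cc1>>[CH2:2]=[CH2:9].COc1ccc([S:8][OH:5])cc1`, and how high is the barrier?

As drawn, from left to right, this step is a sulfoxide syn elimination.

Let us take the bonds one by one. H2-O5 forms, H2-C2 breaks, C9-S8 breaks, and C2-C9 rises to a double bond. The left side of the arrow holds a single molecule, and no partner is drawn, so every one of these changes happens within it.

Now look at that molecule. It is an aryl ethyl sulfoxide. Its benzene ring carries a methoxy group and, para to it, the sulfur atom S8. Beyond the ring, S8 bears O5, drawn with a double bond, and the ethyl group, and the drawing fixes the configuration at this sulfur. The ethyl group is attached through its methylene carbon C9. The next carbon, C2, is the methyl end of the group, and H2 is one of its three hydrogens.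

Read along the structure, and the five reacting atoms lie in one chain: O5 on S8, S8 on C9, C9 on C2, C2 on H2. Both bonds that break lie in this chain, and the bond that forms joins its two ends. The methoxy group and the ring appear unchanged on the right, and the ring stays attached to S8.

The right side holds two molecules. C2 and C9 are now ethene, each carbon with two hydrogens. The other product is a sulfenic acid: S8 bears the ring and O5, now drawn with a single bond, and O5 carries the former H2 as a new hydroxyl group.

Counted from the reactant at its lowest located minimum; in this class one molecule passes through the saddle point; all at B3LYP-D3(BJ)/def2-SVP, geometries and harmonic frequencies too, as an ideal gas at 298.15 K and 1 atm. From electronic to Gibbs free energy a barrier adds three changes: zero-point energy, thermal enthalpy, and entropy times minus the temperature. A correction of -3.9 kcal/mol leads from 24.3 kcal/mol in electronic energy to 20.4 kcal/mol in free energy. 66 reactions of the class are counted: their median correction is -4.0 kcal/mol, and four of five run from -4.8 kcal/mol to -3.1 kcal/mol; here it lies inside that range. For a further reaction of the class: its electronic barrier less 4.0 kcal/mol, margin 0.9 kcal/mol: enough in at least four of five counted reactions. Here: 24.3 kcal/mol less 4.0 kcal/mol leaves 20.3 kcal/mol, against 20.4 kcal/mol computed: 0.1 kcal/mol apart, inside the margin. This step's electronic barrier is better taken from ωB97M-V/def2-TZVP, which on the same geometries gives 36.4 kcal/mol.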